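A: Start with the reactant as drawn, `C=[C:4]([CH:3]=[C:7](O)O)[CH2:5][CH3:9]`. C7 carries two hydroxyl groups and is doubly bonded to C3. C3 is joined to C4, which also bears a terminal methylene group by a double bond. The ethyl group sits on C4 through C5, and H9 is one of the hydrogens on the methyl carbon C9.

B: And the products?

A: Ethene, `[CH2:9]=[CH2:5]`, and `C=[C:4]=[CH:3][CH:7](O)O`, in which C4 is the middle carbon of two cumulated double bonds. C7-H9 forms, C9-H9 breaks, and C5-C4 breaks. C5-C9 rises to a double bond, C4-C3 rises to a double bond, and C7-C3 drops to a single bond. The reacting atoms H9, C9, C5, C4, C3 and C7 make a ring of six atoms at the transition state.

B: What would one say from the structures alone?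

A: The forecaster reasoned that all the bond changes belong to a single cyclic event, so it expected one transition state and a path in one stage. The forecaster argued that a carbon-carbon single bond is given up and a conjugated diene becomes a cumulated one, so the barrier should be high. The forecaster judged that neither the hydroxyl groups nor the ethyl group would help. The forecaster thought the step costs energy overall, so the transition state should be late.

B: And the sequence inside the ring?

A: The forecaster reasoned that a light hydrogen moves readily while heavy atoms must separate to part two carbons, so it expected the hydrogen transfer to C7 to come before the carbon-carbon cleavage.

B: Then conventions, and along the path.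

A: For the energies, what follows is electronic energy at B3LYP-D3(BJ)/def2-SVP in the gas phase wherever nothing else is named, with each barrier counted from the minimum at the reactant end of the path. For the bonds, the charges are IAO charges and the bond orders are of Wiberg's kind, in the IAO basis.

B: Where does the top of the path lie, and where do hydrogen and ethyl carbon stand there?

A: The calculation gives the following at the summit: 48% into the stretch of the path in which the bonds change, the electronic energy at B3LYP-D3(BJ)/def2-SVP in the gas phase stands at 73.2 kcal/mol above the minimum at the reactant end of the path; C7-H9 is 1.26 Å long (bond order 0.58), C9-H9 is 1.52 Å long (0.33), C5-C4 is 2.11 Å long (0.42).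

B: So the climb itself?

A: The calculation gives a barrier of 73.2 kcal/mol in electronic energy above the minimum at the reactant end of the path at B3LYP-D3(BJ)/def2-SVP in the gas phase. On the same geometry it gives a barrier of 77.0 kcal/mol in electronic energy above the minimum at the reactant end of the path at ωB97M-V/def2-TZVP//B3LYP-D3(BJ)/def2-SVP in the gas phase.

B: Set that against the estimate.

A: On the height: the blind forecast of 60.0 kcal/mol for the barrier in electronic energy above the minimum at the reactant end of the path at B3LYP-D3(BJ)/def2-SVP in the gas phase came out 13.2 kcal/mol too low.

B: And the position of the saddle point?

A: On that, the blind forecast that the transition state would be late holds: judged by how far the bond changes have come, the transition state is late.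

B: Now look beyond the summit, at the ethene fragment leaving C4 and at H9 on its new carbon.

A: On the product side, 75% into the stretch of the path in which the bonds change, the electronic energy at B3LYP-D3(BJ)/def2-SVP in the gas phase stands at 64.3 kcal/mol above the minimum at the reactant end of the path; C7-H9 is 1.12 Å long (bond order 0.81), C9-H9 is 1.79 Å long (0.10), C5-C4 is 2.38 Å long (0.12).

B: Is there any pause between the summit and the product end?

A: On the shape of the path: the blind forecast that the path would run in one stage holds: the path runs in one stage.

B: That leaves the hydrogen against the carbon-carbon bond.

A: On the sequence: the forecast that C7-H9 would change before C5-C4 along the path stays open: the calculation does not settle it.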